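In `O=C(O)C1=C[C@@H](O)[C@@H](O)[C@H](O[C:7](C(=O)O)=[CH2:2])C1.C1CC[CH:9]CC1>>O=C(O)C1=C[C@@H](O)[C@@H](O)[C@H](O[C:7](C(=O)O)[CH2:2][CH:9]2CCCCC2)C1`, C2-C9 forms and no bond is drawn as breaking. C2-C7 falls to a single bond. As drawn, the step is an addition of a carbon radical to the unsubstituted end of an alkene that bears a carbonyl group. C2 is the methylene carbon of the substrate and carries two hydrogens. C7, its partner in the double bond, carries a carboxylic acid group and an ether oxygen. That oxygen is attached to a six-membered carbon ring, which holds a second carboxylic acid group, two hydroxyl groups and a double bond of its own. C9 is the radical carbon of the cyclohexyl radical, a ring carbon bearing one hydrogen. In the product, as drawn, C2 is a methylene group between C7 and C9, and the radical centre sits on C7, beside the ether oxygen and the carboxylic acid group.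

Two structural questions arise at the transition state. How long is the forming bond there, and how does C2-C7 at that point stand beside its lengths in the reactant and the product? The computed structure shows C2-C9 of length 2.43 Å in the transition state and a C2-C7 distance of 1.34 Å at the saddle. Beside these values stand a C2-C7 distance of 1.32 Å at the path's start and a C2-C7 distance of 1.49 Å at the end of the path. The new bond measures a C2-C9 distance of 1.54 Å at the product end.

What is the barrier, and where does the step end? For the energies, gas-phase free energy (1 atm, 298 K, low modes treated after Grimme) is meant, counted from the two partners' complex. Energies and geometries stem from a neural network potential named OrbMol v2. The computation yields a barrier of 6.3 kcal/mol. The step closes with a reaction energy of -31.6 kcal/mol, from the first minimum to the last. One arrangement and conformer of the partners was followed, and a lower one is not ruled out. The potential approximates ωB97M-V with def2-TZVPD.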